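`CC(=O)[N-:3]/[N+:9](C)=[N:4]/C.C[C:8]#[C:6]CC#N>>CC(=O)[N:3]1[N:9](C)[N:4](C)[C:8](C)=[C:6]1CC#N`

`C/[N:4]=[N+:9](\C)[N-:3]C(=O)C(F)(F)F.C[C:8]#[C:6]CC#N>>C[N:4]1[N:9](C)[N:3](C(=O)C(F)(F)F)[C:6](CC#N)=[C:8]1C`

The pair shown is made of two reactions of a single class: from left to right as drawn, a 1,3-dipolar cycloaddition of an azimine to an alkyne each time.

The alkyne is one and the same in the acetyl member and the trifluoroacetyl member: a triple bond C8-C6, with a methyl group on C8 and a cyanomethyl group on C6. The azimine of each member also shares its chain of three nitrogen atoms, N4, N9 and N3: methyl groups stand on N4 and N9, N4-N9 is drawn as a double bond, N9 carries a formal positive charge and N3 a formal negative charge. These two molecules make up the left-hand side of each reaction. The right-hand side of each is a single molecule with a five-membered ring of N3, N9, N4, C8 and C6, and it carries no formal charges. Two bonds form, N4-C8 and N3-C6, and they are the bonds the right-hand side has that the left-hand side has not. N4-N9 drops to a single bond, and C8-C6 drops to a double bond. No bond is gone outright: each pair of atoms bonded on the left-hand side stays bonded on the right-hand side. The one group changed stands on N3, on both sides of the reaction: acetyl in the acetyl member, trifluoroacetyl in the trifluoroacetyl member. Its carbonyl carbon is bonded directly to N3, an end of the new bond N3-C6. The three fluorine atoms of the trifluoroacetyl member stand further off, on the carbon attached to that carbonyl carbon, where the acetyl member has three hydrogen atoms.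

Two reaction energies within 1.0 kcal/mol of each other are too close to call; otherwise the more negative one is named as the lower; right-hand side less left-hand side, taken between the separate, relaxed molecules of the two sides: that is either member's reaction energy; neither kind of energy has structures of its own: structures and harmonic frequencies are those of B3LYP-D3(BJ)/def2-SVP; neither the level nor the medium changes: each number is a reaction energy at B3LYP-D3(BJ)/def2-SVP in the gas phase; in the free energies the temperature is 298.15 K and each molecule is an ideal gas at 1 atm; a product that is one molecule has less free motion than the two reactants had, and only the free energy counts that loss of entropy.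

In electronic energy the acetyl member shows a reaction energy of -68.8 kcal/mol, the trifluoroacetyl member one of -66.5 kcal/mol; the difference comes to 2.3 kcal/mol, and the lower value belongs to the acetyl member.

The reaction energies in free energy are -49.6 kcal/mol (the acetyl member) and -47.2 kcal/mol (the trifluoroacetyl member): the acetyl member is lower in reaction energy by 2.4 kcal/mol.

The difference, the trifluoroacetyl member's reaction energy less the acetyl member's, is what a formal exchange would cost or give: the trifluoroacetyl member's reaction forwards together with the acetyl member's backwards.

Between electronic energy and free energy the shifts in reaction energy are +19.2 kcal/mol for the acetyl member, +19.3 kcal/mol for the trifluoroacetyl member; the difference reads +2.3 kcal/mol in electronic energy and +2.4 kcal/mol in free energy and so changes by 0.1 kcal/mol.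

For 570 pairs from 377 reactions of the class, 0.7 kcal/mol is the median size of a difference's change, 17.1 kcal/mol that of a reaction energy's shift; in eight pairs out of ten the change is 1.3 kcal/mol or less; 447 pairs can be ranked in electronic energy, and in free energy the ranking is unchanged in 418, reversed in 1 and lost, as too close, in 28; this pair is part of that count.

If the pair is a new one of this class, the difference in free energy can be put equal to the one in electronic energy, a rule that is off by 1.3 kcal/mol or less eight times out of ten; of the 447 ranked pairs the ranking survives in 418; one reaction energy alone shifts by 17.1 kcal/mol in the median, at least double the 0.7 kcal/mol of a difference; the counts compare one setting with the other and give no verdict on the harmonic treatment.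

In this pair the difference changes by 0.1 kcal/mol, within the rule's 1.3 kcal/mol; and the acetyl member keeps the lower reaction energy from electronic energy to free energy.

How often such an estimate holds was counted on some computed cases of the class; for further cases it may hold less often.

On the same geometries the more reliable ωB97M-V/def2-TZVP gives electronic reaction energies of -67.3 kcal/mol for the acetyl member and -63.9 kcal/mol for the trifluoroacetyl member.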